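`C/[CH:6]=[C:9](N)\[C:8](N)=[CH:3]/O`

Start with the four carbons in which everything happens: C6, C9, C8 and C3. In the open chain `C/[CH:6]=[C:9](N)\[C:8](N)=[CH:3]/O` they lie in a row, C6 joined to C9, C9 to C8, C8 to C3. C6 carries a methyl group, C3 a hydroxyl group, and the two inner carbons C9 and C8 carry an amino group each. What has to happen to reach `C[CH:6]1[CH:3](O)[C:8](N)=[C:9]1N`? The two ends of the row must meet. C3-C6 forms. C9-C6 drops to a single bond, C8-C3 drops to a single bond, and C8-C9 rises to a double bond. You can read all of that off the drawn structures. At the saddle point the reacting atoms form a ring of four, the same four carbons you began with.

Now, where do the geometries come from? The saddle point and the minima on both sides of it were optimised at B3LYP-D3(BJ)/def2-SVP in the gas phase. Every other level you will hear about today is a single point on those structures.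

That leaves you with questions which the drawing cannot answer. How high is the barrier for closing this chain? And how much does the number depend on the level you name with it?

Before any energy, fix the convention: what follows is electronic energy at B3LYP-D3(BJ)/def2-SVP in the gas phase wherever nothing else is named, with each barrier counted from the minimum at the reactant end of the path.

Take the shifts before the barriers themselves, and begin with the dispersion term. What does it do here? In the calculation, at B3LYP-D3(BJ)/def2-SVP, in electronic energy, the D3(BJ) dispersion term moves the barrier, counted from the minimum at the reactant end of the path, by 0.4 kcal/mol, which counts as about the same.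

Next you leave the geometry's own level and take the two other levels in turn. For the one, set against B3LYP-D3(BJ)/def2-SVP, M06-2X/def2-TZVP//B3LYP-D3(BJ)/def2-SVP raises the barrier, counted from the minimum at the reactant end of the path, by 3.9 kcal/mol, both in electronic energy in the gas phase. For the other, set against B3LYP-D3(BJ)/def2-SVP, ωB97M-V/def2-TZVP//B3LYP-D3(BJ)/def2-SVP raises the barrier, counted from the minimum at the reactant end of the path, by 1.8 kcal/mol, both in electronic energy in the gas phase.

Now you are ready for the barriers, each with its level attached, as you must always quote them. How high is the climb from the open chain to the saddle point? For this ring closure, keeping the structures of the saddle point and of the minima on both sides as B3LYP-D3(BJ)/def2-SVP gave them, the barrier in electronic energy above the minimum at the reactant end of the path in the gas phase is 47.9 kcal/mol at B3LYP-D3(BJ)/def2-SVP, 47.5 kcal/mol at B3LYP/def2-SVP, 51.7 kcal/mol at M06-2X/def2-TZVP and 49.6 kcal/mol at ωB97M-V/def2-TZVP.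

One question remains: where does the ring product lie against the open chain? At the geometry's own level the computed answer is a reaction energy in electronic energy between the minima at the two ends of the path at B3LYP-D3(BJ)/def2-SVP in the gas phase that comes to 9.2 kcal/mol. With the dispersion term left out you have a reaction energy in electronic energy between the minima at the two ends of the path at B3LYP/def2-SVP//B3LYP-D3(BJ)/def2-SVP in the gas phase that comes to 7.8 kcal/mol. The third level yields a reaction energy in electronic energy between the minima at the two ends of the path at M06-2X/def2-TZVP//B3LYP-D3(BJ)/def2-SVP in the gas phase that comes to 6.7 kcal/mol. The fourth and final level of today's set has a reaction energy in electronic energy between the minima at the two ends of the path at ωB97M-V/def2-TZVP//B3LYP-D3(BJ)/def2-SVP in the gas phase that comes to 4.4 kcal/mol.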